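The question is how high the barrier of `CCC(=O)[C:5]1=[CH:4][CH2:7]N(C)[CH2:8]1>>CCC(=O)[c:5]1[cH:4][cH:7]n(C)[cH:8]1.[H][H]` lies, and what the transition state of that step looks like.

The forecaster could see the structures on both sides, the bonds that change, the level and the medium; it could see no number of the calculation. As drawn, from left to right, this step is a loss of dihydrogen from a five-membered ring (a 1,4-elimination across the ring).

The drawn reactant is a five-membered ring with one nitrogen, and that nitrogen bears a methyl group. C5 bears the propanoyl group and is joined by a double bond to C4. C7 and C8 are the two ring carbons next to the nitrogen, and each bears a hydrogen that leaves: H7 on C7 and H8 on C8. C7 is bonded to C4, and C8 is bonded to C5. The bonds H7-C7 and C8-H8 break, and H7-H8 forms. In the ring, C7-C4 and C5-C8 gain double-bond character, and C4-C5 drops to a single bond. The propanoyl group and the methyl group stay where they are.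

The forecaster reasoned that two strong carbon-hydrogen bonds must be well stretched before the weak new contact between the hydrogens pays back much. It also expected a cost in bringing the two hydrogens within bonding distance across the ring. The nitrogen should donate into the forming ring system, and the propanoyl group should accept density, so that the barrier would come out a little reduced. The forecaster judged the height of the barrier from these costs and helps. The forecaster expected C8-H8 to be stretched somewhat beyond H7-C7 because C8 stands beside the carbon with the propanoyl group and should take on carbanion-like character, a premise that is probably mistaken, since that group can delocalise a negative charge at C7 but not at C8. The forecaster concluded that the transition state should be central, since the cost of stretching both carbon-hydrogen bonds should keep it near the middle.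

Now the energies. Unless something else is named, an energy here is a free energy (low modes after Grimme, 1 atm) at ωB97M-V/def2-TZVP on geometries from B3LYP-D3(BJ)/def2-SVP in the gas phase, and a barrier is counted from the reactant at its lowest located minimum. The balance of the whole step comes first: the calculation finds a reaction energy of -10.7 kcal/mol in free energy (low modes after Grimme, 1 atm) between the separate, relaxed molecules of the two sides at ωB97M-V/def2-TZVP//B3LYP-D3(BJ)/def2-SVP in the gas phase. The height of the climb comes next, and for this step it is a 43.1 kcal/mol barrier in free energy (low modes after Grimme, 1 atm) above the reactant at its lowest located minimum at ωB97M-V/def2-TZVP//B3LYP-D3(BJ)/def2-SVP in the gas phase. The blind forecast of 43.0 kcal/mol for the barrier in free energy (low modes after Grimme, 1 atm) above the reactant at its lowest located minimum at ωB97M-V/def2-TZVP//B3LYP-D3(BJ)/def2-SVP in the gas phase came out 0.1 kcal/mol too low, which counts as a hit.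

Then the geometry, one breaking bond at a time. The bond from C7 to its departing hydrogen shows an H7-C7 distance of 1.12 Å at the reactant end of the path and an H7-C7 distance of 1.52 Å at the transition state. The forecast of 1.48 Å for H7-C7 came out 0.04 Å too short, which counts as a hit. On the other side of the ring, the optimised structures have a C8-H8 distance of 1.12 Å at the reactant end of the path and a C8-H8 distance of 1.47 Å at the transition state. The forecast of 1.52 Å for C8-H8 came out 0.05 Å too long, which counts as a hit. The new bond between the two hydrogens comes with an H7-H8 distance of 1.12 Å and an H7-H8 distance of 0.76 Å at the product end of the path.

Lengths are one measure, and electrons are another. The charges are IAO charges and the bond orders are of Wiberg's kind, in the IAO basis, at B3LYP-D3(BJ)/def2-SVP. The departing hydrogens carry these charges: H7 with a charge of 0.10 e at the reactant end of the path and H7 with a charge of -0.02 e at the transition state, then H8 with a charge of 0.10 e at the reactant end of the path and H8 with a charge of -0.01 e at the transition state.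

How far have the bonds come? The two breaking bonds have an H7-C7 bond order of 0.47 and a C8-H8 bond order of 0.49, and the forming one has an H7-H8 bond order of 0.39. Inside the ring, the computed values are a C7-C4 bond order of 1.22, a C5-C8 bond order of 1.16 and a C4-C5 bond order of 1.58. H7-C7 has covered 49% of the way to its product bond order, and C8-H8 has covered 46% of the way to its product bond order. H7-C7 and C8-H8 are about equally far along at the transition state. H7-H8 has covered 39% of the way to its product bond order at the transition state. Along the path H7-C7 and C8-H8 change together, and along the path C8-H8 and H7-H8 change together. The path runs in one stage. The three forming and breaking bonds have made 45% of their change in bond order on average at the transition state. The blind forecast that the transition state would be central holds: the saddle point is central.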